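The bonds to be made and broken are read from the labelled atoms of the drawn reaction, `N#C[C:1]([CH:3]=[CH2:8])=[CH2:2].C1CC1[CH:5]=[S:4]>>N#C[C:1]1=[CH:3][CH2:8][C@H:5](C2CC2)[S:4][CH2:2]1`. The step drawn here, read from left to right, is a hetero-Diels-Alder reaction of a diene with a thiocarbonyl compound. Two molecules stand on the left. The diene `[CH2:8]=[CH:3][C:1](=[CH2:2])C#N` has its double bonds at C1-C2 and C8-C3, joined through the single bond C3-C1, and C2 and C8 are its two methylene ends. The thiocarbonyl compound `[S:4]=[CH:5]C1CC1` has its carbon-sulfur double bond at C5-S4. One molecule stands on the right: `N#C[C:1]1=[CH:3][CH2:8][C@H:5](C2CC2)[S:4][CH2:2]1`, a ring of six atoms that holds the sulfur atom S4. Two bonds are new on the product side. C8-C5 forms between a methylene end of the diene and the thiocarbonyl carbon, and C2-S4 forms between the other methylene end and sulfur. The drawing parts no pair of atoms in this step. C8-C3, C1-C2 and C5-S4 each drop to a single bond, and C3-C1 rises to a double bond. The cyano group sits on C1, at the diene carbon next to the methylene end C2. The cyclopropyl group and one hydrogen sit on C5, which the product drawing gives as a stereocentre of one defined configuration. The reacting atoms of the transition state form a ring of six atoms, and its shape is exo, with cyclopropyl as the reference group. Each reaction energy is the difference between the separate, relaxed molecules of the two sides: what the product side has, less what the reactant side has; everything here is at B3LYP-D3(BJ)/def2-SVP in the gas phase, the geometries and harmonic frequencies too; in this class two molecules become one; 298.15 K, every species an ideal gas at 1 atm; the entropy term means minus the temperature times the entropy of the product side less that of the reactant side, so lost entropy shows as a plus. This step has an electronic reaction energy of -39.4 kcal/mol; in free energy it stands at -21.8 kcal/mol: a correction of +17.6 kcal/mol. One molecule is left where two moved and turned freely, their lost motion now vibration: the entropy term alone comes to +14.4 kcal/mol; zero-point energy and thermal enthalpy make up the other +3.2 kcal/mol of the correction. Over 30,148 computed steps of every class in which two molecules become one (up to 28 non-hydrogen atoms), +18.1 kcal/mol is the median correction, and from +16.0 kcal/mol to +19.8 kcal/mol lie four in five; for a step whose class is not counted, that gives the rule by the count of molecules: electronic reaction energy plus 18.1 kcal/mol, margin 2.1 kcal/mol. That count is mostly of cycloadditions, though, and a whole class of any kind can lie outside its margin, often at about 15 kcal/mol. For the 160 steps counted in this class alone the correction has a median of +17.9 kcal/mol and spans +16.9 kcal/mol to +18.9 kcal/mol in four cases of five; the step told here stands inside that range. The class's rule gives a further step's reaction energy in free energy as its electronic reaction energy plus 17.9 kcal/mol, and its margin is 1.0 kcal/mol, and at least four in five of the counted corrections lie that near the median; neither margin says how accurate a reaction energy is at this level: each measures the spread of the correction. On this step the rule by the count of molecules gives -21.3 kcal/mol against -21.8 kcal/mol computed: 0.5 kcal/mol apart, inside the count's margin of 2.1 kcal/mol. Worked with the class's median, -39.4 kcal/mol plus 17.9 kcal/mol comes to -21.5 kcal/mol, which lies 0.3 kcal/mol from the computed -21.8 kcal/mol, inside the class's margin of 1.0 kcal/mol; the nearer estimate is the class's.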